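In `CC(C)[C:1]#[CH:3].C[BH:7]C>>CC(C)[C:1](=[CH2:3])[B:7](C)C`, the bonds to be made are C1-B7 and C3-H7, and the bond to be broken is B7-H7.

As drawn, from left to right, this step is a hydroboration of an alkyne by a free monomeric borane, boron and hydrogen adding to one side over four centres.

What are the two molecules on the left? One is an alkyne with a terminal triple bond, C1-C3: C3 carries one hydrogen, and C1 carries an isopropyl group. The other is dimethylborane, in which B7 carries two methyl groups and H7.

What stands on the right? There is one molecule, an alkenylborane, and C1-C3 is drawn in it as a double bond.

Which carbon takes which atom? C1, the carbon with the isopropyl group, takes B7, and H7 passes from B7 to C3. C3 is now a methylene end with two hydrogens. B7 is bound to three carbons: C1 and those of the two methyl groups.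

The comparison is of electronic energies in the gas phase; a reaction energy is the difference between the separate, relaxed molecules of the two sides; the geometries come from B3LYP-D3(BJ)/def2-SVP and stay the same at both levels.

This step's reaction energy is -45.6 kcal/mol at M06-2X/def2-TZVP and -47.2 kcal/mol at ωB97M-V/def2-TZVP; the shift is -1.6 kcal/mol.

Within the class, over 104 counted steps, the median shift is -1.9 kcal/mol, with eight of ten between -2.3 kcal/mol and -1.4 kcal/mol; this step is among those counted and lies inside that span.

For a further step of this class, the class's rule gives that step's reaction energy at ωB97M-V/def2-TZVP as the one at M06-2X/def2-TZVP less 1.9 kcal/mol, usually to within 0.5 kcal/mol (how far that span reaches from its median); it is the shift's spread that the margin measures: how near either level comes to the true value is another matter.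

For this step the rule yields -45.6 kcal/mol less 1.9 kcal/mol, that is -47.5 kcal/mol, where ωB97M-V/def2-TZVP gives -47.2 kcal/mol, 0.3 kcal/mol away, inside the margin.

How often such an estimate holds was counted on some computed cases of the class; for further cases it may hold less often.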